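`C[Si](C)(C)[N:5]=[N+:9]=[N-:3].CNC(=O)[CH:8]=[CH2:4]`

What is the barrier of the step below, given that one saddle point can be quoted as several correct numbers?

The ring in which the bonds change holds five atoms, N5, N9 and N3 of the nitrogen chain and C4 and C8 of the alkene, in this reaction: `C[Si](C)(C)[N:5]=[N+:9]=[N-:3].CNC(=O)[CH:8]=[CH2:4]>>CNC(=O)[C@@H:8]1[N:3]=[N:9][N:5]([Si](C)(C)C)[CH2:4]1`. The step drawn here, read from left to right, is a 1,3-dipolar cycloaddition of an azide to an alkene. Read from the drawing, two bonds form: N5-C4 forms and N3-C8 forms in the same step. C4-C8 drops to a single bond, and N5-N9 drops to a single bond. The product carries a five-membered ring. The trimethylsilyl group stays on N5 and the methylamide group stays on C8. At the transition state the carbonyl group on C8 is s-cis, with its oxygen on the same side of its bond to C8 as the double bond C4-C8.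

How high does the saddle point stand above the two separated molecules? What becomes of that height as each kind of energy replaces the one before it? And where does the step end?

The setting, unless another is named: electronic energy, ωB97M-V/def2-TZVP//B3LYP-D3(BJ)/def2-SVP, the gas phase, with a barrier measured from the separated molecules. The saddle point has a 17.1 kcal/mol barrier at ωB97M-V/def2-TZVP//B3LYP-D3(BJ)/def2-SVP in the gas phase, in electronic energy, above the separated molecules. Zero-point energy is the next kind to bring in, and the calculation then has an 18.4 kcal/mol barrier at ωB97M-V/def2-TZVP//B3LYP-D3(BJ)/def2-SVP in the gas phase, in electronic energy with zero-point energy, above the separated molecules. The same move can be read as a shift: going from electronic energy to electronic energy with zero-point energy at B3LYP-D3(BJ)/def2-SVP in the gas phase raises the barrier, counted from the separated molecules, by 1.3 kcal/mol. Enthalpy comes next, with a 17.7 kcal/mol barrier at ωB97M-V/def2-TZVP//B3LYP-D3(BJ)/def2-SVP in the gas phase, in enthalpy, above the separated molecules. As a shift, going from electronic energy to enthalpy at B3LYP-D3(BJ)/def2-SVP in the gas phase moves the barrier, counted from the separated molecules, by 0.6 kcal/mol: the two values count as about the same. Free energy in the harmonic treatment is the next kind, and the saddle point has a 32.0 kcal/mol barrier at ωB97M-V/def2-TZVP//B3LYP-D3(BJ)/def2-SVP in the gas phase, in free energy (harmonic, 1 atm), above the separated molecules. Its shift reads in the same way: going from electronic energy to free energy (harmonic, 1 atm) at B3LYP-D3(BJ)/def2-SVP in the gas phase raises the barrier, counted from the separated molecules, by 14.9 kcal/mol.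

The treatment of low modes after Grimme gives each vibration an entropy between that of a harmonic oscillator and that of a free rotor, the softer vibration standing closer to the rotor, while zero-point energy and enthalpy stay harmonic. With this treatment the saddle point has a 32.5 kcal/mol barrier at ωB97M-V/def2-TZVP//B3LYP-D3(BJ)/def2-SVP in the gas phase, in free energy (low modes after Grimme, 1 atm), above the separated molecules.

The standard state is the last choice on the list. For the harmonic treatment, the other standard state gives a 30.1 kcal/mol barrier at ωB97M-V/def2-TZVP//B3LYP-D3(BJ)/def2-SVP in the gas phase, in free energy (harmonic, 1 M), above the separated molecules. For the treatment of low modes, the same choice gives a 30.6 kcal/mol barrier at ωB97M-V/def2-TZVP//B3LYP-D3(BJ)/def2-SVP in the gas phase, in free energy (low modes after Grimme, 1 M), above the separated molecules.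

Where does the path lead from the saddle point? The step has a reaction energy of -12.8 kcal/mol at B3LYP-D3(BJ)/def2-SVP in the gas phase, in electronic energy, between the minima at the two ends of the path. The same path has a reaction energy of -18.0 kcal/mol at ωB97M-V/def2-TZVP//B3LYP-D3(BJ)/def2-SVP in the gas phase, in electronic energy, between the minima at the two ends of the path.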